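Student: How does the carbon-hydrogen bond of methane add to the isocyanate end of `C=NC(=O)N=C=O`, and how high is the hill?

Tutor: Let us read the drawings. Methane, `[CH4:6]`, offers carbon C6 and one of its hydrogens, H6. The other reactant, `C=NC(=O)[N:4]=[C:3]=O`, holds an isocyanate group: nitrogen N4 is drawn with a double bond to carbon C3, and C3 carries a double bond to oxygen as well. On its other side N4 is bonded to a carbonyl carbon, and that carbonyl carbon bears a nitrogen with a terminal methylene group. In the product, `C=NC(=O)[NH:4][C:3](=O)[CH3:6]`, C3 has become an acetyl carbonyl carbon and N4 sits between two carbonyl groups with a hydrogen on it.

Setting the two sides next to each other gives the list of changes. C6-C3 forms, N4-H6 forms and C6-H6 breaks, while N4-C3 drops to a single bond. The four atoms C6, H6, N4 and C3 make a ring of four at the saddle point. That leaves open questions. How long are the three bonds in that ring? Which of the two bonds to H6 has changed further? Does the saddle point look like the reactants or like the product?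

On the distances, the calculation gives C6-C3 at 1.95 Å and N4-H6 at 1.35 Å and C6-H6 at 1.35 Å at the transition state. Before any word on how far a bond has come, a definition: by bond order is meant the Wiberg bond order in the IAO basis, by charge the IAO charge, at B3LYP-D3(BJ)/def2-SVP on the data set's geometries. For the hydrogen held between C6 and N4, the calculation finds that at the transition state, N4-H6 is less advanced than C6-H6. In shares, C6-H6 stands at 62% of its change in bond order at the transition state, and N4-H6 stands at 39% of its change in bond order. For the new bond between the two carbons, C6-C3 stands at 46% of its change in bond order. The bond drawn double in the isocyanate shows an N4-C3 bond order of 1.39. How is the charge spread over the ring? The calculation gives C6 with a charge of -0.62 e and H6 with a charge of 0.32 e. On the place of the saddle point between the two sides, on average the three forming and breaking bonds stand at 49% of their change in bond order, and the saddle point is central.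

Now the energies, and with them a convention: barriers are counted from the separate reactants, each as the data set optimised it on its own; unless something else is named they are given in electronic energy, in the gas phase, at B3LYP-D3/TZVP. The RGD1 data set reports no path followed from this saddle point at a DFT level; it assigned the saddle point to this reaction with a trained classifier; the energies, at B3LYP-D3/TZVP, are the set's own, and the bond orders and charges are ours, at B3LYP-D3(BJ)/def2-SVP on the set's geometries. How high is the climb? The calculation gives a barrier of 70.0 kcal/mol in electronic energy at B3LYP-D3/TZVP in the gas phase (above the separate reactants, each as the data set optimised it on its own). How do the two sides compare? The calculation gives a -18.6 kcal/mol reaction energy in electronic energy at B3LYP-D3/TZVP in the gas phase (between the molecules of the two sides, each as the data set optimised it on its own). For the way back, the calculation gives a reverse barrier of 88.6 kcal/mol in electronic energy at B3LYP-D3/TZVP in the gas phase (above the product as the data set optimised it on its own).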